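Note to self: start at the reactant end of the path, where every bond is still exactly as drawn. Reactant on the left, product on the right: `CCC(=O)[C:3]1=[N:5][C@@H:4](C)[CH2:9]1>>CCC(=O)[C:3](/[N:5]=[CH:4]/C)=[CH2:9]`. As drawn, from left to right, this step is a four-electron ring opening of a 1-azetine.

Go through the left side atom by atom. The reactant `CCC(=O)[C:3]1=[N:5][C@@H:4](C)[CH2:9]1` holds a ring of four atoms: C3, N5, C4 and C9. C3 is joined to N5 by a double bond and to C9 by a single bond. Its third neighbour lies outside the ring: the carbonyl carbon of a ketone, which carries an ethyl group on its other side. N5 carries no group at all; its two neighbours are C3 and C4. C4 is the one stereocentre, with a methyl group, a hydrogen, N5 and C9 around it. C9 is a methylene that links C4 back to C3, and it bears its two hydrogens and nothing else.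

Now the right side. The product `[CH2:9]=[C:3](/[N:5]=[CH:4]/C)C(=O)CC` is an open chain. C3 is the branch point: it keeps the ketone group, has a double bond to C9, which is now a methylene end, and has a single bond to N5. N5 is joined by a double bond to C4. C4 carries the methyl group and one hydrogen, and its stereocentre is gone.

Lay the two sides next to each other and read off the changes. One bond breaks: C9-C4. No pair of atoms gains a bond it lacked. Three bonds change order. C9-C3 rises to a double bond. N5-C4 rises to a double bond. C3-N5 drops to a single bond. The reactant's double bond sits between C3 and N5, while the product has two double bonds, one on either side of that same atom pair, with C3-N5 as the single bond linking them. The ketone group on C3 and the methyl group on C4 stay attached throughout, and their own bonds are drawn alike on both sides.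

The bond to keep an eye on is C9-C4, the one that breaks. Question to carry forward: at the saddle point, what share of its change has C9-C4 made?

A bond's progress is the share made of its change in Wiberg bond order from end to end of the path; the energies, electronic, in the gas phase, at B3LYP-D3(BJ)/def2-SVP, count from the minimum at the reactant end of the path. 31.0 kcal/mol up to the saddle point, -8.5 kcal/mol from end to end of the path. The saddle point in numbers: C9-C4 2.11 Å (bond order 0.57). There the breaking bond has come 44% of its way; in its class, 284 steps computed alike, the median is 46% and eight of ten lie between 44% and 50%: this step lies at the lower edge of that span, within a point of its end. Of these steps the half with a reaction energy of -6.2 kcal/mol or under has its saddle points at a median of 45%, the other half at 47%: in this class the bonds have come less far at the saddle points of the more downhill steps; this step is of the more downhill half. Beside two other classes computed alike, from the most downhill on, each with its median reaction energy and the median of how far the bonds have come at its saddle points: a 1,3-dipolar cycloaddition of an azimine to an alkyne, 158 steps: -51.5 kcal/mol, 30%; a transfer of two hydrogens from formic acid to a carbonyl group, drawn as one step, 66 steps: -17.7 kcal/mol, 42%; this step's class, 284 steps: -6.2 kcal/mol, 46%. On a next step of this step's class allow for 4 points to either side of the class's median: eight of ten or more of its steps lie within that; less far the more downhill that next step is.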